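`CC(=O)[C:9]#[N+:3][S-:6].C[C:4](c1cccs1)=[O:2]`

Two bonds have to be made and none is drawn as broken: C9-C4 and S6-O2 form in `CC(=O)[C:9]#[N+:3][S-:6].C[C:4](c1cccs1)=[O:2]>>CC(=O)[C:9]1=[N:3][S:6][O:2][C@@:4]1(C)c1cccs1`. I read the left side. C9 carries the acetyl group and is triply bonded to N3. N3 has a formal positive charge and S6 a formal negative one. In the ketone, C4 holds a methyl group and a thiophene ring, and O2 is double-bonded to C4. On the right side, C9, N3, S6, O2 and C4 are linked in a ring of five atoms. Now I count the changes. C4-O2 drops to a single bond. C9-N3 is a double bond in the ring. The formal charges on N3 and S6 are gone.

As drawn, from left to right, this step is a 1,3-dipolar cycloaddition of a nitrile sulfide to a carbonyl group. This way round is one of two ways in which these two partners could add; calculation alone does not settle which way such partners take in an experiment.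

I take the saddle point and the minima on both sides as optimised at B3LYP-D3(BJ)/def2-SVP. Each other level is a single point on those geometries. Three questions are open. How high is the barrier? What is the reaction energy? By how much do the other levels differ from the geometry's own?

I need an energy now, and unless the sentence names something else, read every energy as electronic energy at B3LYP-D3(BJ)/def2-SVP in the gas phase and every barrier as measured from the separated molecules. The geometry's own level gives a barrier that comes to 14.8 kcal/mol in electronic energy above the separated molecules at B3LYP-D3(BJ)/def2-SVP in the gas phase. For the two ends of the step I write down a reaction energy that comes to -14.1 kcal/mol in electronic energy between the separate, relaxed molecules of the two sides at B3LYP-D3(BJ)/def2-SVP in the gas phase.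

I keep the geometries and change the level. Next comes ωB97M-V/def2-TZVP. This single point yields a barrier that comes to 18.8 kcal/mol in electronic energy above the separated molecules at ωB97M-V/def2-TZVP//B3LYP-D3(BJ)/def2-SVP in the gas phase. Its figure for the two ends is a reaction energy that comes to -26.1 kcal/mol in electronic energy between the separate, relaxed molecules of the two sides at ωB97M-V/def2-TZVP//B3LYP-D3(BJ)/def2-SVP in the gas phase. I note the shift: set against B3LYP-D3(BJ)/def2-SVP, ωB97M-V/def2-TZVP//B3LYP-D3(BJ)/def2-SVP raises the barrier, counted from the separated molecules, by 4.0 kcal/mol; both barriers are in electronic energy in the gas phase.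

One level remains, ωB97X-D/6-311+G(d,p). Here I find a barrier that comes to 21.1 kcal/mol in electronic energy above the separated molecules at ωB97X-D/6-311+G(d,p)//B3LYP-D3(BJ)/def2-SVP in the gas phase. The two ends stand at a reaction energy that comes to -15.3 kcal/mol in electronic energy between the separate, relaxed molecules of the two sides at ωB97X-D/6-311+G(d,p)//B3LYP-D3(BJ)/def2-SVP in the gas phase. Again I note the shift: set against B3LYP-D3(BJ)/def2-SVP, ωB97X-D/6-311+G(d,p)//B3LYP-D3(BJ)/def2-SVP raises the barrier, counted from the separated molecules, by 6.3 kcal/mol; both barriers are in electronic energy in the gas phase.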